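`C[Si:7](C)(C)[CH2:3][C:5](c1cccc(C#N)c1)=[O:4]`

Si7-O4 and Si7-C3 are the two bonds to watch in `C[Si:7](C)(C)[CH2:3][C:5](c1cccc(C#N)c1)=[O:4]>>C[Si:7](C)(C)[O:4][C:5](c1cccc(C#N)c1)=[CH2:3]`. The step drawn here, read from left to right, is a 1,3-shift of a silyl group from carbon to oxygen.

On the left stands a ketone. Its carbonyl carbon C5 is double-bonded to O4 and has two carbon neighbours: the methylene carbon C3 and a benzene ring. That ring bears a cyano group meta to the point where C5 is attached. C3 has two hydrogens and a bond to Si7, and Si7 carries three methyl groups, a trimethylsilyl group on the carbon next to the carbonyl.

On the right stands an isomer of that ketone: a silyl enol ether, the enol of a methyl aryl ketone with silicon on the oxygen. Si7-O4 is the new bond, and O4 now links Si7 to C5. O4 had one bonding partner on the left, C5, and has two on the right. Si7-C3 is lost, and the silicon passes from C3 to O4. C3-C5 rises to a double bond. C5-O4 drops to a single bond. C3 ends up as the methylene end of that double bond, with its two hydrogens and no other substituent, and C5 as the carbon that holds the ring, O4 and C3.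

A reaction energy is the difference between the reactant and the product, each at its lowest located minimum; electronic energies in the gas phase are used throughout; only the level of the energy changes: the geometries are those of B3LYP-D3(BJ)/def2-SVP. At B3LYP/def2-SVP this step's reaction energy is -7.8 kcal/mol; at B3LYP-D3(BJ)/def2-SVP it is -7.1 kcal/mol; that is a shift of +0.7 kcal/mol. Over 203 counted steps of this class, the same change of level shifts the reaction energy by +1.4 kcal/mol in the median, by +0.2 kcal/mol to +2.8 kcal/mol in eight of ten; this step, one of those counted, lies inside that span. On a further step of the class, the estimate of the reaction energy at B3LYP-D3(BJ)/def2-SVP is the value at B3LYP/def2-SVP plus 1.4 kcal/mol, usually to within 1.4 kcal/mol, that span's farthest reach from its median; the margin tells how well the one level can stand in for the other in this class, not how accurate either is. Applied to this step, the rule turns -7.8 kcal/mol into -6.4 kcal/mol (plus 1.4 kcal/mol), where B3LYP-D3(BJ)/def2-SVP gives -7.1 kcal/mol, a gap of 0.7 kcal/mol, inside the margin.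

How often such an estimate holds was counted on some computed cases of the class; for further cases it may hold less often.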